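Notes for later: a nitrile imine and a cyano group. Start with what sits on the reacting atoms. The first partner is `C[N-:7][N+:2]#[C:5]c1ccccc1`. N7 carries a methyl group and the formal negative charge, N2 carries the formal positive charge, and C5, at the other end of the triple bond to N2, carries a phenyl ring. The second partner is `COC[C:9]#[N:8]`. C9 carries a methoxymethyl group and is joined by a triple bond to N8, which has nothing else on it. So N7, N2 and C5 make a three-atom chain with a pair of formal charges in it, and C9 and N8 make the two-atom unit that the chain adds across.

The whole step as drawn: `C[N-:7][N+:2]#[C:5]c1ccccc1.COC[C:9]#[N:8]>>COC[c:9]1[n:7](C)[n:2][c:5](-c2ccccc2)[n:8]1`.

The step drawn here, read from left to right, is a 1,3-dipolar cycloaddition of a nitrile imine to a cyano group.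

Two bonds form, C5-N8 and N7-C9. In the drawn product C5 is bonded to N8 as well as N2 and still carries its phenyl ring, while N7 is bonded to C9 and still carries its methyl group. C9 keeps the methoxymethyl group. The product has a five-membered ring of three nitrogens and two carbons, with no formal charges left in the drawing. Read around that ring, the atoms are C9, N7, N2, C5, N8, and back to C9.

The drawing stops there, and everything from here on comes from the calculation. In these notes, energies are given in electronic energy at B3LYP-D3(BJ)/def2-SVP in the gas phase and a barrier is counted from the complex of the two partners, unless something else is named. For the bonds, bond orders are Wiberg bond orders in the IAO basis.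

Where does the transition state lie? The transition state is reached at 31% of the stretch of the path in which the bonds change. The atoms to look at there are C5 and N8, then N7 and C9: at 31% of the stretch of the path in which the bonds change, the electronic energy at B3LYP-D3(BJ)/def2-SVP in the gas phase is 9.4 kcal/mol above the complex of the two partners, with C5-N8 at 2.20 Å (bond order 0.24), N7-C9 at 2.24 Å (0.23).

How high is the climb to it? The calculation finds a barrier that comes to 9.4 kcal/mol in electronic energy above the complex of the two partners at B3LYP-D3(BJ)/def2-SVP in the gas phase. Right beside it stands a barrier that comes to 11.0 kcal/mol in electronic energy above the complex of the two partners at ωB97M-V/def2-TZVP//B3LYP-D3(BJ)/def2-SVP in the gas phase.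

How far have the two forming bonds come at the transition state? At the transition state the two forming bonds stand, on average, at 18% of their change in bond order; under 40% counts as early and over 60% as late, so it is early; the per cent of the stretch measures something else, the place on the way. The path has a single stage.

Next stop, again C5-N8 and N7-C9: at 98% of the stretch of the path in which the bonds change, the electronic energy at B3LYP-D3(BJ)/def2-SVP in the gas phase is 56.3 kcal/mol below the complex of the two partners, with C5-N8 at 1.42 Å (bond order 1.21), N7-C9 at 1.43 Å (1.19).

The point at 98% of that stretch is not the path's end: its energy stands 19.2 kcal/mol above the minimum at the product end of the path. The computed step has a reaction energy of -75.5 kcal/mol in electronic energy between the minima at the two ends of the path at B3LYP-D3(BJ)/def2-SVP in the gas phase.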